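What does the step `CCC(=O)[C@@H:7]1[CH:3]=[N:9][CH2:2]1>>CCC(=O)/[CH:7]=[CH:3]\[N:9]=[CH2:2]` do to its bonds, and how does the path run from reactant to product?

C7-C2 breaks. C7-C3 rises to a double bond, N9-C2 rises to a double bond, and C3-N9 drops to a single bond. The step drawn here, read from left to right, is a four-electron ring opening of a 1-azetine. The reactant is a four-membered ring of three carbons and one nitrogen, and the product is an open chain. C7 carries the propanoyl group and one hydrogen, C3 carries one hydrogen, and C2 is a methylene carbon. The propanoyl group thus stands directly on one end of the breaking bond, while the other end bears two hydrogens as its substituents.

The length of the breaking bond comes next: how much does it stretch on the way to the transition state? The path has a C7-C2 distance of 1.57 Å at the reactant end of the path and a C7-C2 distance of 2.13 Å at the transition state.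

How far has each bond moved at that point? The charges are IAO charges and the bond orders are of Wiberg's kind, in the IAO basis, at B3LYP-D3(BJ)/def2-SVP. The breaking bond shows a C7-C2 bond order of 0.54 at the transition state, and C7-C2 has covered 46% of the way to its product bond order. The two bonds bound for double-bond order have a C7-C3 bond order of 1.26 and an N9-C2 bond order of 1.33. The drawn double bond of the ring has a C3-N9 bond order of 1.63.

Where does this leave the transition state between reactant and product, and in how many stages do the bonds move? The transition state is central, and along the path the bonds change in one stage.

Does charge move at the ends of the breaking bond? The carbon bearing the propanoyl group has a charge of -0.20 e on C7 at the reactant end of the path and a charge of -0.22 e on C7 at the transition state. The methylene carbon has a charge of -0.12 e on C2 at the reactant end of the path and a charge of -0.08 e on C2 at the transition state.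

How high is the climb to this transition state? Energies are given in electronic energy at ωB97M-V/def2-TZVP//B3LYP-D3(BJ)/def2-SVP in the gas phase, unless something else is named, and a barrier is counted from the reactant at its lowest located minimum. The calculation gives a barrier of 33.3 kcal/mol in electronic energy above the reactant at its lowest located minimum at ωB97M-V/def2-TZVP//B3LYP-D3(BJ)/def2-SVP in the gas phase. And where does the step end? It closes with a -5.0 kcal/mol reaction energy in electronic energy between the separate, relaxed molecules of the two sides at ωB97M-V/def2-TZVP//B3LYP-D3(BJ)/def2-SVP in the gas phase.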